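`C/[C:9](=[N:7]\C1CC1)[N-:3][N+:8]#[C:6]C#N`

How far apart do N7 and C6 still stand when this molecule crosses its saddle point? Here is the step in front of you: `C/[C:9](=[N:7]\C1CC1)[N-:3][N+:8]#[C:6]C#N>>C[c:9]1[n:7](C2CC2)[c:6](C#N)[n:8][n:3]1`. The step drawn here, read from left to right, is a ring closure of an N-imidoyl nitrile imine to a 4H-1,2,4-triazole.

Read the left side with care. C9 carries a methyl group, is double-bonded to N7 and singly bonded to N3, and N3 bears the formal negative charge. N3 is joined to N8, the formally positive nitrogen, and N8 is triple-bonded to C6. What sits on the two atoms that have to meet? The cyclopropyl group stands on N7, and the cyano group stands on C6.

Now, what must change? Only one new bond is drawn: C6-N7 forms. No bond breaks. The product is a five-membered ring. That leaves you with some open questions. How far has the new bond come when the top of the path is reached? What has happened by then to the bonds along the chain, N3-C9, C6-N8 and C9-N7? And has charge moved on the two reacting atoms?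

Start with the distance. In the optimised structures you find C6-N7 measuring 2.48 Å at the transition state and C6-N7 measuring 1.38 Å at the product end of the path. To follow the electrons as well, you need one definition: by bond order is meant the Wiberg bond order in the IAO basis, by charge the IAO charge, at B3LYP-D3(BJ)/def2-SVP. And how far has the new bond come in those terms? C6-N7 stands at 11% of its change in bond order at the transition state; the calculation has C6-N7 with a bond order of 0.18. What about its neighbours? The same structure carries N3-C9 with a bond order of 1.06, C6-N8 with a bond order of 2.05 and C9-N7 with a bond order of 1.76.

What about the charges? For N7 you have N7 with a charge of -0.32 e at the reactant end of the path and N7 with a charge of -0.29 e at the transition state. For C6 you have C6 with a charge of 0.02 e at the reactant end of the path and C6 with a charge of 0.05 e at the transition state.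

So where does this structure lie between the two ends? The saddle point is early, and the path has a single stage.

Now for the energies. The setting, unless another is named: free energy (harmonic, 1 M), ωB97M-V/def2-TZVP//B3LYP-D3(BJ)/def2-SVP, the gas phase, with a barrier measured from the minimum at the reactant end of the path. How high is the climb? The calculation gives a 3.3 kcal/mol barrier above the minimum at the reactant end of the path, in free energy (harmonic, 1 M) at ωB97M-V/def2-TZVP//B3LYP-D3(BJ)/def2-SVP in the gas phase.

What does a continuum medium do to that climb? The barrier, counted from the reactant at its lowest located minimum, moves by 0.2 kcal/mol on the way from the gas phase into the SMD (solvation model based on density) continuum model of acetonitrile, at B3LYP-D3(BJ)/def2-SVP, in electronic energy: the two values count as about the same.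

And where does the step end? You arrive at a reaction energy that comes to -61.8 kcal/mol between the minima at the two ends of the path, in free energy (harmonic, 1 M) at ωB97M-V/def2-TZVP//B3LYP-D3(BJ)/def2-SVP in the gas phase.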